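In the reactant `C[Si](C)(C)[C@@H:8]([CH:4]=[CH2:1])[O:3][C:7](C)=[CH2:2]` the carbon C8 carries three things: a trimethylsilyl group, the vinyl unit C4-C1 and the oxygen O3. That oxygen is in turn bonded to C7, which bears a methyl group and the terminal methylene C2. Read along the chain, the atoms C1, C4, C8, O3, C7 and C2 run in an unbroken line with a double bond at each end, so the two methylene ends C1 and C2 can meet. In the product `C[Si](C)(C)/[CH:8]=[CH:4]/[CH2:1][CH2:2][C:7](C)=[O:3]` the bond C2-C1 forms and O3-C8 breaks. Within the same step C7-O3 rises to a double bond and C8-C4 rises to a double bond, while C2-C7 drops to a single bond and C4-C1 drops to a single bond. The outcome is a methyl ketone whose chain ends in an alkene with the silyl group on C8. At the saddle point the reacting atoms form a ring of six atoms, in the boat shape.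

The saddle point and the minima on both sides were optimised at B3LYP-D3(BJ)/def2-SVP, and every other level enters as a single point on those geometries. Three questions are open. How high is the barrier at the level of the geometries? What does each of the other levels give for the same step? By how much does each of them differ from the first? On the convention, what follows is electronic energy at B3LYP-D3(BJ)/def2-SVP in the gas phase wherever nothing else is named, with each barrier counted from the reactant at its lowest located minimum. According to the calculation, the barrier in electronic energy above the reactant at its lowest located minimum in the gas phase, always with the saddle point and the minima on both sides as optimised at B3LYP-D3(BJ)/def2-SVP, comes to 25.9 kcal/mol at B3LYP-D3(BJ)/def2-SVP, 27.3 kcal/mol at B3LYP/6-31G(d), 24.7 kcal/mol at B3LYP-D3(BJ)/6-31G(d), 34.0 kcal/mol at M06-2X/def2-TZVP and 32.5 kcal/mol at ωB97M-V/def2-TZVP.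

The energy of the step as a whole is taken next. At the geometry's own level the ketone is reached with a reaction energy in electronic energy between the separate, relaxed molecules of the two sides at B3LYP-D3(BJ)/def2-SVP in the gas phase that comes to -21.5 kcal/mol. The single points provide a reaction energy in electronic energy between the separate, relaxed molecules of the two sides at B3LYP/6-31G(d)//B3LYP-D3(BJ)/def2-SVP in the gas phase that comes to -24.9 kcal/mol. Next stands a reaction energy in electronic energy between the separate, relaxed molecules of the two sides at B3LYP-D3(BJ)/6-31G(d)//B3LYP-D3(BJ)/def2-SVP in the gas phase that comes to -22.7 kcal/mol. Then comes a reaction energy in electronic energy between the separate, relaxed molecules of the two sides at M06-2X/def2-TZVP//B3LYP-D3(BJ)/def2-SVP in the gas phase that comes to -20.3 kcal/mol. The list closes with a reaction energy in electronic energy between the separate, relaxed molecules of the two sides at ωB97M-V/def2-TZVP//B3LYP-D3(BJ)/def2-SVP in the gas phase that comes to -22.4 kcal/mol.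

The shifts of the barrier against the geometry's own level remain, in the same order of levels. In electronic energy in the gas phase, the change from B3LYP-D3(BJ)/def2-SVP to B3LYP/6-31G(d)//B3LYP-D3(BJ)/def2-SVP raises the barrier, counted from the reactant at its lowest located minimum, by 1.4 kcal/mol. In electronic energy in the gas phase, the change from B3LYP-D3(BJ)/def2-SVP to B3LYP-D3(BJ)/6-31G(d)//B3LYP-D3(BJ)/def2-SVP lowers the barrier, counted from the reactant at its lowest located minimum, by 1.2 kcal/mol. In electronic energy in the gas phase, the change from B3LYP-D3(BJ)/def2-SVP to M06-2X/def2-TZVP//B3LYP-D3(BJ)/def2-SVP raises the barrier, counted from the reactant at its lowest located minimum, by 8.1 kcal/mol. In electronic energy in the gas phase, the change from B3LYP-D3(BJ)/def2-SVP to ωB97M-V/def2-TZVP//B3LYP-D3(BJ)/def2-SVP raises the barrier, counted from the reactant at its lowest located minimum, by 6.6 kcal/mol.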